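Selenium in the reactant carries three groups as drawn: a methyl group, a doubly bonded oxygen and a methylene carbon that leads into an alkene, so the molecule is a selenoxide, with selenium drawn as a stereocentre. The other end of that alkene bears a cyclobutyl group. The reaction as drawn is `C[Se@@:9](=[O:7])[CH2:4]/[CH:3]=[CH:6]/C1CCC1>>C[Se:9][O:7][C@@H:6](C1CCC1)[CH:3]=[CH2:4]`.

As drawn, from left to right, this step is a [2,3]-sigmatropic rearrangement of an allylic sulfoxide or selenoxide (the Mislow-Evans type).

In the reactant, Se9 bears the methyl group, O7 and the methylene carbon C4. C4 is joined to C3, which carries one hydrogen and is linked to C6 by a double bond drawn as trans. C6 carries one hydrogen and the cyclobutyl group, a saturated ring of four carbons. That ring stands directly on a reacting atom, yet none of its own bonds is among those that change. The methyl group likewise stays on Se9 throughout. The atoms O7, Se9, C4, C3 and C6 make up an open chain in the reactant, and O7 and C6 are its two ends. The step joins those ends: C6-O7 forms, and C4-Se9 breaks. Within the chain, C3-C4 rises to a double bond, C6-C3 drops to a single bond, and Se9-O7 drops to a single bond. At the saddle point, these five reacting atoms form a ring of five atoms. The product has a new carbon-oxygen bond and a new terminal alkene: C6 now bears O7, one hydrogen, the cyclobutyl group and the vinyl group made up of C3 and C4, with its configuration drawn, and Se9 bears the methyl group and O7.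

Geometries from B3LYP-D3(BJ)/def2-SVP; on them electronic energies in the gas phase, barriers from the reactant at its lowest located minimum. At B3LYP-D3(BJ)/def2-SVP this step's barrier is 7.7 kcal/mol, at B3LYP-D3(BJ)/def2-TZVP 10.2 kcal/mol: a move by +2.5 kcal/mol. That move has a median of +5.9 kcal/mol in its class (99 steps computed alike) and runs from +2.4 kcal/mol to +7.2 kcal/mol in eight of ten: this step lies inside that span. For a next step of this class computed alike: add the class's median to the barrier at B3LYP-D3(BJ)/def2-SVP and allow for 3.5 kcal/mol: in eight of ten or more of these steps the sum lay that near the barrier at B3LYP-D3(BJ)/def2-TZVP. On this step itself 7.7 kcal/mol with the median added gives 13.6 kcal/mol, 3.4 kcal/mol from the 10.2 kcal/mol at B3LYP-D3(BJ)/def2-TZVP: within that allowance; with nothing added the two barriers lie 2.5 kcal/mol apart; this step is one of the 99 steps counted.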